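Rings first, then, for your question of how these two molecules move and what the move costs. In `O(C)c1ccc(-n2c[n:8][c:7]3[c:2](-[c:1]4[cH:6]ccc[c:3]4OC)[cH:4]sc3c2=O)cc1`, case A, a thiophene ring shares an edge with a pyrimidinone ring, and a methoxyphenyl group hangs on a ring nitrogen of the pyrimidinone, away from the action. The thiophene atom C2 holds a benzene ring by the single bond C2-C1. In `N(C(=O)c1c(N)c2[c:12]([c:11](-[c:16]3[cH:10]nc(OC)n[c:15]3[O:17]C)[cH:18]cc2)[n:13]n1)CCC`, case B, a benzene ring shares an edge with a pyridazine ring, forming a cinnoline that also carries an amino group and a propyl amide. The benzene atom C11 holds a pyrimidine ring by the single bond C11-C16. Each drawing offers one such carbon-carbon link between rings, and that link is where we look.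

The step, each time, is the passage of two joined aromatic rings through a common plane. All the figures below have one origin. The source of both energies and geometries is OrbMol v2, which is a neural network potential.

Take the first drawing. Of the four atoms beside the axis of case A, C3 bears a methoxy group, C6 bears a hydrogen, C7 belongs to a fused ring and C4 bears a hydrogen. The turn then pairs these atoms off. In the flat form of case A C7 lines up with C6, and C4 with C3. Follow the motion through. The angle between the two ring planes of case A goes from about 40° at the outset to 0° at the top and to about 40° at the finish. On the drawing, N8 is bonded to C7, and H6 sits on C6. Where C7 of case A passes C6, the nearest approach is N8···H6 at 2.11 Å. The scale is gas-phase electronic energy, from the first minimum. The passage carries a barrier of 2.3 kcal/mol for case A. A single starting conformer stands behind each barrier. The end of case A lies at 0.0 kcal/mol against the start, which counts as level.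

Turn to the second drawing. Around C11-C16 of case B, C18 bears a hydrogen, C12 belongs to a fused ring, C10 bears a hydrogen and C15 bears a methoxy group. Count them up and both links have the same cast of neighbours, and the pairing follows the pattern of case A. Going through the plane brings C12 of case B past C10 and C18 past C15. What differs at the link is the frame: C2 sits in a thiophene ring and C1 in a benzene ring in case A, while C11 sits in a benzene ring and C16 in a pyrimidine ring in case B. Now follow the motion again. The twist of one ring against the other of case B is about 50° at the outset, 0° at the top and about 50° at the finish. The dihedral angle C12-C11-C16-C15 of case B measures 180° at the top. C11-C16 of case B moves from 1.48 Å through 1.50 Å at the top to 1.48 Å. Here N13 is bonded to C12, and H10 sits on C10. Where C12 of case B passes C10, the nearest approach is N13···H10 at 2.01 Å. H18 sits on C18, and O17 is the methoxy oxygen on C15. At the top, where C18 of case B meets C15, H18···O17 is down to 1.95 Å. At the top the angle C11-C16-C15 of case B comes to 125°; it is 123° at the outset and 123° at the finish. The climb crests at a saddle point 7.4 kcal/mol above the start for case B. The end of case B lies at 0.0 kcal/mol against the start, which counts as level.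

The potential imitates ωB97M-V with def2-TZVPD. Each path here is one pass through the plane. One saddle point was located per molecule, and others may exist. Now set the two results against each other. From case A to case B the barrier goes up by 5.1 kcal/mol. Keep both drawings in view as you read that figure. The molecules differ in more than the groups beside the axis.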